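Four bonds change when `N[O:4][CH2:8][C@H:5](N)[N:9](N)O` becomes `N[O:4][C@H:5](N)[CH2:8][N:9](N)O`. C8-O4 breaks and C5-N9 breaks, while C8-N9 forms and C5-O4 forms. Read off the drawings, the oxygen O4 leaves the methylene carbon C8 for the neighbouring carbon C5, and the nitrogen N9 makes the opposite move from C5 to C8: two substituents on adjacent carbons exchange places within one molecule. The reacting atoms O4, C8, C5 and N9 form a ring of four atoms at the transition state. Which other reactions change the same four bonds, and what can they tell about this one in advance of a calculation of its own?

What makes these reactions one class: C8-N9 and C5-O4 form, and C8-O4 and C5-N9 break; one reactant molecule; the RGD1 data set, computed anew at B3LYP-D3(BJ)/def2-SVP. Nothing else is shared by rule. The numbers of the class are counted over the 52 reactions of this class from the RGD1 data set that we have computed anew, each with a path of our own that joins its two ends.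

The geometry comes up next. How long are the breaking bonds at the saddle points of that set? For the link from carbon to nitrogen the count yields a median C5-N9 length of 1.68 Å at the transition states of the class and a 90th-percentile C5-N9 length of 2.30 Å. For the link from carbon to oxygen it yields a 10th-percentile C8-O4 length of 1.88 Å. What do these statistics predict for the present molecule, and where does its own optimised saddle point lie? For the two breaking bonds, the class card's estimate of 1.68 Å for C5-N9 at the transition state, made without this reaction, came out 0.62 Å too short, and the class card's estimate of 2.32 Å for C8-O4 at the transition state, made without this reaction, came out 0.37 Å too long. For the two forming bonds, the class card's estimate of 1.69 Å for C8-N9 at the transition state, made without this reaction, came out 0.27 Å too short, and the class card's estimate of 2.27 Å for C5-O4 at the transition state, made without this reaction, came out 0.12 Å too short. The optimised structure itself has lengths of 1.96 Å for C8-N9 and 2.39 Å for C5-O4 and 1.95 Å for C8-O4 and 2.30 Å for C5-N9 at the transition state. Within the oxygen's migration, C5-O4 at the transition state, 2.39 Å, is longer than C8-O4, 1.95 Å.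

Lengths alone do not say how far a bond has changed, and a second measure is needed; the bond orders are of Wiberg's kind, in the IAO basis, at B3LYP-D3(BJ)/def2-SVP. How do the two new bonds stand relative to one another? By that measure, at the transition state, C5-O4 is less advanced than C8-N9. How do the breaking bonds stand relative to the forming ones? On the nitrogen side, C5-N9 is further along than C8-N9 at the transition state, and on the oxygen side, at the transition state, C8-O4 is further along than C5-O4. As for the place of the summit along the path, the saddle point is central.

The energies remain, and a convention has to be fixed for them: what follows is electronic energy at ωB97M-V/def2-TZVP on geometries from B3LYP-D3(BJ)/def2-SVP in the gas phase wherever nothing else is named, with each barrier counted from the minimum at the reactant end of the path. How high do barriers run in the set? The anchor is a median barrier of the class of 80.5 kcal/mol in electronic energy above the minimum at the reactant end of the path. The spread around it is marked by a 10th-percentile barrier of the class of 74.3 kcal/mol and a 90th-percentile barrier of the class of 88.6 kcal/mol. The median is a statistic of the set and is not this reaction's barrier. How well does the card predict? Tested on its own set, the procedure carries a mean absolute error of 4.8 kcal/mol for the card's own estimate of the barrier in electronic energy (the median of the other members), each member left out in turn. Applied to the present molecule, the class card's estimate of 80.3 kcal/mol for the barrier in electronic energy above the minimum at the reactant end of the path at ωB97M-V/def2-TZVP//B3LYP-D3(BJ)/def2-SVP in the gas phase, made without this reaction, came out 2.6 kcal/mol too low. That figure is a statistic and not a calculation of this reaction. The path computed for the molecule itself has a barrier of 82.9 kcal/mol in electronic energy above the minimum at the reactant end of the path at ωB97M-V/def2-TZVP//B3LYP-D3(BJ)/def2-SVP in the gas phase. Its two ends are separated by a reaction energy of -1.9 kcal/mol in electronic energy between the minima at the two ends of the path at ωB97M-V/def2-TZVP//B3LYP-D3(BJ)/def2-SVP in the gas phase.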